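`Fc1cccc([C:1]#[N+:7][O-:2])c1.C[C:9](C)=[CH2:5]>>C[C:9]1(C)[O:2][N:7]=[C:1](c2cccc(F)c2)[CH2:5]1`

`[CH:1]#[N+:7][O-:2].C[C:9](C)=[CH2:5]>>C[C:9]1(C)[O:2][N:7]=[CH:1][CH2:5]1`

Read from left to right, both reactions drawn here are of one class: each is a 1,3-dipolar cycloaddition of a nitrile oxide to an alkene.

A single position separates the two reactions: the group on C1 of the nitrile oxide, which is a 3-fluorophenyl ring in the 3-fluorophenyl member and a hydrogen atom in the hydrogen member. The rest of the drawing is shared. In each member the nitrile oxide is a chain of three atoms, C1, N7 and O2, with a triple bond between C1 and N7, a positive formal charge on N7 and a negative formal charge on O2. Its partner in both members is one alkene: the methylene end C5 is doubly bonded to C9, and C9 carries two methyl groups. Two bonds form, C1-C5 and O2-C9, and none is drawn as breaking. C5-C9 drops to a single bond, and C1-N7 goes from a triple to a double bond. The changed group sits directly on C1, an atom that gains a bond. In the 3-fluorophenyl member, the fluorine stands meta to the ring carbon attached to C1. Each product is a neutral isoxazoline, a five-membered ring of O2, N7, C1, C5 and C9, with C1 carrying the changed group and C9 the two methyl groups.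

Both members' barriers are counted from the separated molecules; each structure is optimised at B3LYP-D3(BJ)/def2-SVP, and the harmonic frequencies are computed on it at the same level; gaps of 1.0 kcal/mol or less are left uncalled; the barriers are told at B3LYP-D3(BJ)/def2-SVP, in the gas phase, all of them; the free energies are for 298.15 K, each molecule taken as an ideal gas at 1 atm; from two separated molecules a barrier in free energy also counts the free motion that is lost when the two move as one at the saddle point, which the electronic energy leaves out. For the 3-fluorophenyl member the barrier in electronic energy is 7.9 kcal/mol, for the hydrogen member it is 9.6 kcal/mol: the two lie 1.7 kcal/mol apart, and the 3-fluorophenyl member has the lower barrier. The 3-fluorophenyl member's barrier stands at 20.6 kcal/mol and the hydrogen member's at 21.0 kcal/mol in free energy; the gap, 0.4 kcal/mol, is too close to call. Going from electronic energy to free energy, the barrier of the 3-fluorophenyl member moves by +12.7 kcal/mol, that of the hydrogen member by +11.4 kcal/mol; the gap, the hydrogen member's barrier less the 3-fluorophenyl member's, goes from +1.7 kcal/mol to +0.4 kcal/mol: a move of 1.3 kcal/mol. Among 781 counted pairs that 884 reactions of the class form, by size, the median move is 13.0 kcal/mol for a barrier and 0.4 kcal/mol for a gap, and eight gaps of ten move by 0.8 kcal/mol or less; the order that is called in electronic energy, in 445 pairs, stands in free energy in 367, is turned round in none and is too close to call in 78; this pair is among those counted. Where a further pair of the class comes in, the gap in free energy is usually found within 0.8 kcal/mol of the gap in electronic energy; against a gap's 0.4 kcal/mol, a barrier's own median move is 13.0 kcal/mol: twice as much or more; none of these numbers says how accurate the harmonic treatment is. Worked on this pair: a move of 1.3 kcal/mol, beyond the 0.8 kcal/mol that eight of ten keep; the order of the two is called in electronic energy and too close to call in free energy.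

How often such an estimate holds was counted on some computed cases of the class; for further cases it may hold less often.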